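`CC(=O)[N@+:7]1(C)[CH-:8][C@@H:2]1C#N`

Which bonds have to be made and broken among N7, C8 and C2 in `CC(=O)[N@+:7]1(C)[CH-:8][C@@H:2]1C#N>>CC(=O)[N:7](C)/[CH:8]=[CH:2]\C#N`? The class of this step gathers steps that start from one molecule, drawn from a public data set and recomputed alike, in each of which, as here, a carbon-nitrogen bond breaks and a carbon-carbon single bond becomes a double bond. Membership goes by the changing bonds and by which of them share an atom, not by what else the molecule bears; the largest member has 10 non-hydrogen atoms.

What is the starting molecule? It is an overall neutral compound with a three-membered ring of N7, C8 and C2. N7 carries a formal positive charge and, beyond its two ring bonds, a methyl group and an acetyl group. C8 carries a formal negative charge and one hydrogen. C2 carries one hydrogen and the cyano group.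

Which bonds change between these labelled atoms? N7-C2 breaks, and this opens the ring. C8-C2 rises to a double bond. At the saddle point the reacting atoms form a ring of three atoms.

What is new in the product? The ring is gone, and the formal charges on N7 and C8 are gone with it. N7 now has three bonds, one of them to C8. The new double bond joins C8 and C2, each with one hydrogen, and the drawing places N7 and the cyano group cis across it.

On geometries from B3LYP-D3(BJ)/def2-SVP throughout: electronic energies in the gas phase, with barriers from the minimum at the reactant end of the path.

From B3LYP/def2-SVP to B3LYP-D3(BJ)/def2-SVP this step's barrier goes from 9.3 kcal/mol to 9.6 kcal/mol: by +0.3 kcal/mol. Its class, 87 steps computed alike, has a median of +0.2 kcal/mol for that change, with eight of ten from -0.1 kcal/mol to +0.5 kcal/mol: this step lies inside that span. The class's median move is small, +0.2 kcal/mol, so it is the allowance that counts; what carries over to a next step computed alike is the barrier at B3LYP/def2-SVP plus the class's median, with an allowance of 0.3 kcal/mol, as an estimate of the barrier at B3LYP-D3(BJ)/def2-SVP: of the steps counted, eight of ten or more bear that out. With nothing added this step's barriers at B3LYP/def2-SVP and at B3LYP-D3(BJ)/def2-SVP lie 0.3 kcal/mol apart; with the median added the sum reads 9.5 kcal/mol and misses by 0.1 kcal/mol: within the allowance. This step is one of the 87 steps counted.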